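Here is the step: `[Pd+:6]<-1(<-[P:2](C)(C)C)(<-[P:4](C)(C)C)(<-[CH2:1]=[CH:5]1C#N)[c:3]1ccc(nc1)-c1nc(N)n(n1)/C(=N/C)S>>[Pd+:6]1<-2(<-[c:3]3(ccc(n[cH]32)-c2nc(n(n2)/C(S)=N/C)N)[CH2:1][C@@H:5]1C#N)(<-[P:2](C)(C)C)<-[P:4](C)(C)C`. Start at the far end, where one carbon carries a thiol and a methylimine. That carbon sits on a nitrogen of a triazole ring with an amino group, the triazole is bonded to a pyridine ring, and the pyridine carbon C3 is bonded to the metal, Pd6. What else sits on that metal? At the start Pd6 holds two trimethylphosphine ligands. The last ligand is the alkene C5-C1, with a cyano group on C5. The whole bears one positive charge in all, and no counterion was included. In kind, the step is an insertion of an alkene into a bond between cationic palladium and an aryl carbon. In the drawing C3-C1 forms while Pd6-C1 breaks and Pd6-C3 loosens. The origin of both energies and geometries is OrbMol v2 (a neural network potential). At the end the ring that moved is held side-on by Pd6, through C3 and a neighbouring carbon, drawn as two arrows. On Pd6, C3 lies opposite P4 at the start and C5 opposite P2 at the end, and no rearranged form was computed. The alkene starts in the plane of the other ligands, so no turn from an upright form is in the barrier.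

The forecaster saw the drawing, the kind of step, the method and a note on the starting form, and no number. The forecaster took the alkene to be already in place for migration, with little turning to pay for. The two small, strongly donating phosphines were judged to make the metal less electrophilic, yet the one opposite the aryl carbon was thought to weaken that bond and push the aryl to migrate. The cyano group was read as polarising the alkene, marking the unsubstituted end C1 as the site of attack and leaving the metal on C5, where the group steadied the new metal-alkyl bond, and this was taken to trim the barrier somewhat. The aryl ring was pictured turning roughly perpendicular to the plane to reach C1 through its pi system, with the remote, electron-poor heteroaryl substituents slowing it only mildly. The forecaster reasoned that a strong sigma bond replacing the alkene pi bond, along with the metal filling its vacant site from the ring, made the step clearly exothermic. The metal was also expected to keep its contact with C3 at the saddle, stretching that bond only a little.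

How far has the new bond come? C3-C1 is 2.58 Å at the start, 2.07 Å in the transition structure and 1.52 Å at the end. The guess of 2.03 Å for C3-C1 at the saddle came out 0.04 Å too short. And the bond from the metal to the aryl carbon? Pd6-C3 is 2.06 Å at the start and 2.13 Å in the transition state. On Pd6-C3 at the transition state the forecaster offered 2.14 Å, which is 0.01 Å too long. What happens on the alkene meanwhile? Pd6-C1 moves from 2.40 Å at the start to 2.35 Å in the transition structure and to 2.75 Å at the end. At the transition state Pd6-C5 is 2.15 Å, at the end 2.08 Å. At the saddle point C5-C1 reads 1.42 Å; it is 1.36 Å at the start and 1.53 Å at the end. And the phosphines? Pd6-P4 passes from 2.42 Å at the start to 2.34 Å in the transition state and to 2.27 Å at the end. Pd6-P2 passes from 2.30 Å through 2.33 Å at the saddle to 2.39 Å.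

OrbMol v2 was fitted to ωB97M-V/def2-TZVPD; a small network taught at this level on similar steps corrected its electronic energies. Now, how steep is the climb? Counting starts at the starting minimum, with gas-phase electronic energy, except where stated. The step asks for a climb of 3.6 kcal/mol in electronic energy to the saddle point. The path was traced from a single initial conformer. For the barrier in electronic energy the guess stood at 16.0 kcal/mol, 12.4 kcal/mol too high. You then pay 4.0 kcal/mol as the free energy of activation at 298 K and one atmosphere (low modes after Grimme). Thermal terms were taken from the potential without the correction. And where does the path finish? The second minimum sits 26.7 kcal/mol below the first in electronic energy. In free energy at 298 K, end minus start is -24.9 kcal/mol. For the end minus the start in electronic energy the guess was -14.0 kcal/mol, 12.7 kcal/mol too high.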